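`C[C:1](O)([CH3:4])[C:5](C)(C)[CH:2]=O`

Both reactions start from the same skeleton and break it apart in the same way. An aldehyde carbon, C2, sits on a quaternary carbon, C5, which also carries two methyl groups. C5 is joined to C1, and C1 carries two methyl groups of its own, one of them labelled C4. The whole change, written out for the hydroxy partner, is `C[C:1](O)([CH3:4])[C:5](C)(C)[CH:2]=O>>C[C:1](O)=[C:5](C)C.O=[CH:2][CH3:4]`. The amino partner, `C[C:5](C)([CH:2]=O)[C:1](C)(N)[CH3:4]`, reacts along the same lines: `C[C:5](C)([CH:2]=O)[C:1](C)(N)[CH3:4]>>C[C:5](C)=[C:1](C)N.O=[CH:2][CH3:4]`.

Reading the bonds off the drawing, the methyl group C4 moves from C1 over to C2. C1-C4 breaks, C5-C2 breaks and C4-C2 forms, while C1-C5 rises to a double bond. C2 keeps its oxygen and leaves with C4 as `[CH3:4][CH:2]=O`. At the transition state the reacting atoms form a ring of four atoms: C1, C4, C2 and C5.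

One thing differs: the group on C1, a hydroxy group in one reaction and an amino group in the other. That group sits directly on a reacting atom. C1 gives up its bond to C4 and ends up in the new double bond.

What does swapping one group for the other do to the barrier? How far have the bonds come at the transition state, and where does the charge sit? Where does each reaction end?

Start with the energy. For everything that comes next, barriers are counted from the minimum at the reactant end of the path; unless something else is named they are given in electronic energy, in the gas phase, at ωB97M-V/def2-TZVP//B3LYP-D3(BJ)/def2-SVP. In the calculation, going from the amino member to the hydroxy member raises the barrier in electronic energy above the minimum at the reactant end of the path at ωB97M-V/def2-TZVP//B3LYP-D3(BJ)/def2-SVP in the gas phase by 8.0 kcal/mol, from 65.3 kcal/mol to 73.3 kcal/mol.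

Now the transition states, and bond orders are Wiberg bond orders in the IAO basis and charges are IAO charges, at B3LYP-D3(BJ)/def2-SVP. Where on the path do they stand? The transition state is central in both members.

The group sits on C1, and the bond to ask about next is the one C1 gives up. Here C1-C4 is further along than C5-C2 at the transition state of the hydroxy member, and C1-C4 is further along than C5-C2 at the transition state of the amino member. Then comes the new bond to the aldehyde carbon. Here at the transition state of the hydroxy member, C4-C2 is further along than C5-C2, and C4-C2 is further along than C5-C2 at the transition state of the amino member.

How do the two members compare, bond by bond? The two members are about the same in the share of its change in bond order that C4-C2 has made, the share of its change in bond order that C1-C4 has made, the share of its change in bond order that C5-C2 has made and the charge on C2, all at the transition state.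

That leaves the charges on the ring atoms, starting with the atom that bears the group. The charge on C1 at the transition state of the amino member, 0.26 e, is more negative than that at the transition state of the hydroxy member, 0.36 e. On the moving methyl carbon, the charge on C4 at the transition state of the hydroxy member, -0.52 e, is more positive than that at the transition state of the amino member, -0.55 e. At the remaining ring carbon the calculation has -0.03 e on C5 at the transition state of the hydroxy member and -0.01 e on C5 at the transition state of the amino member.

Where does each reaction end up? Computed for the two ends of the path, the reaction energy in electronic energy between the minima at the two ends of the path at ωB97M-V/def2-TZVP//B3LYP-D3(BJ)/def2-SVP in the gas phase for the amino member, 14.2 kcal/mol, is lower than that for the hydroxy member, 15.6 kcal/mol.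

A second pair of barriers stands beside the first. The hydroxy member has a 68.5 kcal/mol barrier in electronic energy above the minimum at the reactant end of the path at B3LYP-D3(BJ)/def2-SVP in the gas phase for the hydroxy member. The amino member has a 59.3 kcal/mol barrier in electronic energy above the minimum at the reactant end of the path at B3LYP-D3(BJ)/def2-SVP in the gas phase for the amino member.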